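Student: For the reaction `Fc1ccc([N:1]=[N+:3]=[N-:9])cc1.C1COC(C[C:2]#[CH:7])O1>>Fc1ccc(-[n:1]2[n:3][n:9][c:2](CC3OCCO3)[cH:7]2)cc1`, how high is the barrier, and how does the transition state look?

Tutor: On seeing the structures, the forecaster thought that this would be a slow reaction with a high barrier. Let us read what is drawn and then follow that thought. As drawn, from left to right, this step is a 1,3-dipolar cycloaddition of an azide to an alkyne. Partner A is `[N-:9]=[N+:3]=[N:1]c1ccc(F)cc1`, which bears N1, N3 and N9, and partner B is `[CH:7]#[C:2]CC1OCCO1`, which bears C2 and C7.

In partner A the chain of three nitrogens hangs on a benzene ring through N1, and a fluorine stands on the ring opposite N1. In partner B the triple bond joins C2 and C7. C7 is the terminal carbon and carries a hydrogen, while C2 carries a methylene group that leads to a five-membered ring with two oxygens. Two bonds form, N1-C7 and N9-C2. N3 stands between N1 and N9 in the azide and stays between them in the product. The product carries a five-membered ring of three nitrogens and two carbons.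

The forecaster reasoned that the fluorine would do little to the azide at that distance. It reasoned that the chain on the alkyne would act as an ordinary alkyl group. It concluded that neither partner would be activated and that the climb would be a hard one.

Then came the two forming bonds. The forecaster expected N1 to reach the unsubstituted C7 more closely. It expected N9 to stay a little farther from C2 with the alkyl chain in the way. It pictured both forming bonds as long and both partners as already bending. It concluded that the transition state would sit in the middle of the path.

Now let us go through the calculation, one question at a time. Unless the sentence names something else, read every energy as free energy (harmonic, 1 atm) at ωB97M-V/def2-TZVP on geometries from B3LYP-D3(BJ)/def2-SVP in the gas phase and every barrier as measured from the complex of the two partners. The saddle point carries a single imaginary frequency of 383i cm-1, and the path runs in one stage. Overall the step comes to a reaction energy of -62.1 kcal/mol in free energy (harmonic, 1 atm) between the minima at the two ends of the path at ωB97M-V/def2-TZVP//B3LYP-D3(BJ)/def2-SVP in the gas phase. On your question of height, the calculation gives a barrier that comes to 25.1 kcal/mol in free energy (harmonic, 1 atm) above the complex of the two partners at ωB97M-V/def2-TZVP//B3LYP-D3(BJ)/def2-SVP in the gas phase. The blind forecast of 33.0 kcal/mol for the barrier in free energy (harmonic, 1 atm) above the complex of the two partners at ωB97M-V/def2-TZVP//B3LYP-D3(BJ)/def2-SVP in the gas phase was 7.9 kcal/mol too high.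

Next come the two contacts, one at a time. The ring closes at C7 with N1-C7 measuring 1.36 Å at the product end of the path, and the saddle point has N1-C7 measuring 2.22 Å at the transition state. The forecast of 2.18 Å for N1-C7 was 0.04 Å too short, which counts as a hit. On the side of C2, the path gives N9-C2 measuring 1.37 Å at the product end of the path, and the optimised structure has N9-C2 measuring 2.16 Å at the transition state. The forecast of 2.30 Å for N9-C2 was 0.14 Å too long, which counts as a hit. The guess that N1-C7 would be the shorter contact does not hold, however: N9-C2 is slightly shorter at the transition state. The motion across the saddle point can be split up as well: of the stretching of the two forming bonds in the imaginary mode, N1-C7 makes up 34%.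

The look of the saddle point is the remaining part of your question. For that part, charges are IAO charges and bond orders are Wiberg bond orders in the IAO basis, at B3LYP-D3(BJ)/def2-SVP. Between the two molecules, partner A has taken up 0.04 e of charge at the transition state, and partner B has given up 0.04 e of charge at the transition state. The frontier orbitals offer two pairings, and the gap from the HOMO of partner A to the LUMO of partner B at B3LYP-D3(BJ)/def2-SVP, 7.5 eV, is larger than the gap from the HOMO of partner B to the LUMO of partner A at B3LYP-D3(BJ)/def2-SVP, 5.8 eV. Inside the azide and the alkyne, the saddle point has an N1-N3 bond order of 1.42 at the transition state, an N3-N9 bond order of 2.11 and a C7-C2 bond order of 2.53. The new contacts show an N1-C7 bond order of 0.26 and an N9-C2 bond order of 0.30. N1-C7 has covered 21% of the way to its product bond order, and N9-C2 has covered 23% of the way to its product bond order. At the transition state, N9-C2 and N1-C7 are about equally far along, with a synchronicity of 0.97 at the transition state. On average the two forming bonds stand at 22% of their change in bond order at the transition state. The blind forecast that the transition state would be central does not hold: the saddle point is early.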